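Which bonds change in the step `C[C:3]#[CH:1].CCC[S:4][OH:5]>>CCC[S@:4]([C:3](C)=[CH2:1])=[O:5]`, and how high is its barrier? In the alkyne `C[C:3]#[CH:1]`, the terminal carbon C1 bears one hydrogen and the internal carbon C3 bears a methyl group. In the sulfenic acid `CCC[S:4][OH:5]`, S4 bears a propyl group and O5, and O5 bears H5. The step drawn here, read from left to right, is a syn addition of a sulfenic acid to an alkyne over five centres, giving the vinyl sulfoxide. The O5-H5 bond breaks and the C1-H5 bond forms, which carries H5 from oxygen to the terminal carbon. The C3-S4 bond forms at the carbon bearing the methyl group. C1-C3 is a triple bond in the alkyne and a double bond in the product. Sulfur and oxygen are singly bonded in the acid and doubly bonded in the product `CCC[S@:4]([C:3](C)=[CH2:1])=[O:5]`, where C1 bears two hydrogens and C3 bears S4 as well as its methyl group. Both barriers count from the separated molecules, at B3LYP-D3(BJ)/def2-SVP, with geometries and harmonic frequencies of that level, as ideal gases at 298.15 K and 1 atm each; in this class two molecules meet at the saddle point. A Gibbs free energy of activation adds to the electronic barrier the changes in zero-point energy, thermal enthalpy and, times minus the temperature, entropy. This step shows 8.4 kcal/mol as electronic barrier and 18.1 kcal/mol in free energy, hence a correction of +9.7 kcal/mol. Taken alone the entropy term amounts to +11.9 kcal/mol; joining two freely moving molecules into one unit at the saddle point trades translation and rotation for vibration. In the 338 steps counted for this class the median correction is +10.7 kcal/mol, four in five from +9.4 kcal/mol to +12.2 kcal/mol; this step's correction lies inside that range. A margin of 1.5 kcal/mol around the electronic barrier plus 10.7 kcal/mol took in at least four in five of these steps: keep it for a further step. This step's own sum, 19.1 kcal/mol, misses the computed 18.1 kcal/mol by 1.0 kcal/mol: inside the margin.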